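Which bonds have to be made and broken on the way through `CC(=O)[N:7]=[S@@:5](C#N)[CH2:9][C:6](C)=[CH2:4]>>CC(=O)[N:7]([CH2:4][C:6](C)=[CH2:9])[S:5]C#N`? The step drawn here, read from left to right, is a [2,3] rearrangement of an allyl sulfilimine to an N-allyl sulfenamide. Here is your answer: C4-N7 forms, and C9-S5 breaks. What do you have on the left? Look at S5 in the sulfilimine: it carries three partners, the cyano group through its carbon, the methylene carbon C9, and N7 through a double bond. N7 also bears an acetyl group. Now read along the chain from S5: C9 is bonded to C6, C6 carries a methyl group, and C6 is double-bonded to the methylene end C4. What do you have on the right? In the sulfenamide, N7 has three single bonds, to the acetyl carbon, to S5 and to C4. S5 has two partners, N7 and the cyano group, and the sulfur-nitrogen bond is drawn single. C4 is the methylene carbon attached to nitrogen, and C4-C6 drops to a single bond. C9 has lost its sulfur and is the methylene end of the chain, and C6-C9 rises to a double bond. One more thing at S5: you see a stereo mark there in the reactant, and none in the product. All energies are electronic energies in the gas phase; each reaction energy is taken between the reactant and the product, each at its lowest located minimum; the geometries come from B3LYP-D3(BJ)/def2-SVP and stay the same at both levels. For this step the calculation gives a reaction energy of -39.6 kcal/mol at B3LYP-D3(BJ)/def2-SVP and of -30.6 kcal/mol at B3LYP-D3(BJ)/def2-TZVP, a shift of +9.0 kcal/mol. In this class, with 70 steps counted, shifts run from +7.9 kcal/mol to +9.6 kcal/mol in eight cases of ten, with a median of +8.7 kcal/mol; this step is among those counted and lies inside that span. As to a further step of the class, its reaction energy at B3LYP-D3(BJ)/def2-SVP plus 8.7 kcal/mol stands for the one at B3LYP-D3(BJ)/def2-TZVP, with a margin of 0.9 kcal/mol, that span's farthest reach from its median; the margin tells how well the one level can stand in for the other in this class, not how accurate either is. This step by the rule: -39.6 kcal/mol plus 8.7 kcal/mol comes to -30.9 kcal/mol, against -30.6 kcal/mol at B3LYP-D3(BJ)/def2-TZVP, 0.3 kcal/mol away, inside the margin; the rule aside, 9.0 kcal/mol separates the value at B3LYP-D3(BJ)/def2-SVP from the value at B3LYP-D3(BJ)/def2-TZVP.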